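A: Start from `C[C:6](=[O:7])/[C:4](N)=[C:5](/C)O`. C6 is a ketone carbon bearing a methyl group and doubly bonded to O7. It is joined to C4, which carries the amino group. C4 is doubly bonded to C5, and C5 bears a methyl group and a hydroxyl group.

B: And the product?

A: `C[C:6]12[O:7][C:4]1(N)[C:5]2(C)O`. Two bonds are new: C5-C6 forms and C4-O7 forms. The bond joining C4 and C6 stays, so two three-membered rings share it, one of three carbons and one holding the oxygen. C4-C5 drops to a single bond, and C6-O7 drops to a single bond. The four reacting atoms form a ring of four at the transition state.

B: What would one expect from the drawing alone?

A: The forecaster reasoned that the nitrogen lone pair would push density onto C5. It thought that C6 would act as the electrophilic end and O7 as the nucleophilic end. The forecaster concluded that C5 should attack C6 ahead of everything else, and that O7 should close onto C4 afterwards in a second stage of the same path.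

B: And the position of the saddle point?

A: The forecaster argued that two tiny fused rings would make the product very costly, so the transition state should be late. It expected the barrier to exceed that of ordinary pericyclic reactions, since conjugation would be given up as well.

B: Then conventions, before any number.

A: For the energies, barriers are counted from the minimum at the reactant end of the path; unless something else is named they are given in electronic energy, in the gas phase, at B3LYP-D3(BJ)/def2-SVP. For the bonds, by bond order is meant the Wiberg bond order in the IAO basis, by charge the IAO charge.

B: Go to the middle of the path and look at both new contacts.

A: The calculation gives that at 50% of the stretch of the path in which the bonds change the electronic energy at B3LYP-D3(BJ)/def2-SVP in the gas phase is 81.2 kcal/mol above the minimum at the reactant end of the path, with C5-C6 at 1.67 Å (bond order 0.69), C4-O7 at 2.21 Å (0.25).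

B: Where does the transition state lie relative to that point?

A: By the calculation, the transition state comes at 51% of the stretch of the path in which the bonds change. On its position: the blind forecast that the transition state would be late does not hold: judged by how far the bond changes have come, the transition state is central.

B: How do the two new bonds compare there?

A: The calculation finds that C5-C6 is further along than C4-O7 at the transition state. On the sequence: the blind forecast that C5-C6 would change before C4-O7 along the path holds: along the path C5-C6 changes before C4-O7.

B: Can that be located on the path?

A: Yes, C5-C6 reaches half of its change at 41% of the stretch of the path in which the bonds change, and C4-O7 reaches half of its change at 77% of that stretch.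

B: Is the gap between them enough to split the path?

A: On the shape: the blind forecast that the path would run in two stages does not hold: the path runs in one stage.

B: Now the product end. What do the oxygen contact and the energy look like there?

A: The calculation gives that at 100% of the stretch of the path in which the bonds change the electronic energy at B3LYP-D3(BJ)/def2-SVP in the gas phase is 69.3 kcal/mol above the minimum at the reactant end of the path, with C5-C6 at 1.52 Å (bond order 0.90), C4-O7 at 1.57 Å (0.75).

B: So how high is the climb?

A: The calculation gives an 81.2 kcal/mol barrier in electronic energy above the minimum at the reactant end of the path at B3LYP-D3(BJ)/def2-SVP in the gas phase. With the second functional on the same geometries it gives a 79.0 kcal/mol barrier in electronic energy above the minimum at the reactant end of the path at ωB97M-V/def2-TZVP//B3LYP-D3(BJ)/def2-SVP in the gas phase.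

B: And the forecaster's figure?

A: On the height: the blind forecast of 55.0 kcal/mol for the barrier in electronic energy above the minimum at the reactant end of the path at B3LYP-D3(BJ)/def2-SVP in the gas phase came out 26.2 kcal/mol too low.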